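In `C[C@@:4]1(C2OCCO2)[CH2:9][O:2][C:3]1=O>>C[C:4](C1OCCO1)=[CH2:9].O=[C:3]=[O:2]`, what happens to C4-C3, C9-O2, C4-C9 and O2-C3?

The step drawn here, read from left to right, is a loss of carbon dioxide from a beta-lactone ([2+2] cycloreversion to an alkene).

Take the left side. The reactant, `C[C@@:4]1(C2OCCO2)[CH2:9][O:2][C:3]1=O`, is one molecule built on a four-membered ring. In that ring, C3 is the carbonyl carbon, bonded to O2 and to C4; O2 is joined to the methylene carbon C9, and C9 is bonded to C4. Beyond its two ring bonds, C4 carries a methyl group and a dioxolane ring, attached through the carbon that stands between the two oxygens of the dioxolane. C4 is also drawn as a stereocentre.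

Of your four bonds, C4-C3 breaks and C9-O2 breaks. With both gone, the ring is open and its atoms part into two molecules. The drawing shows no bond between atoms that were apart in the reactant; the other two bonds on your list each link a pair already bonded. C4 and C9 belong to `[CH2:9]=[C:4](C)C1OCCO1`, an alkene in which C4-C9 rises to a double bond. There C9 is a methylene end, and C4 is an alkene carbon and a stereocentre no more. C3 and O2 belong to `O=[C:3]=[O:2]`, in which O2-C3 rises to a double bond and C3 bears two doubly bonded oxygens.

Reaction energies are differences between the separate, relaxed molecules of the two sides; the energies are electronic, in the gas phase; both levels are run on one set of geometries, from B3LYP-D3(BJ)/def2-SVP. This step's reaction energy is -8.1 kcal/mol at B3LYP-D3(BJ)/def2-SVP and -8.5 kcal/mol at ωB97M-V/def2-TZVP: the reaction energy shifts by -0.4 kcal/mol. Among the 172 steps counted for this class, the shift has its median at +1.2 kcal/mol; +0.3 kcal/mol to +1.7 kcal/mol holds eight of ten; among those counted, this step lies under that span. On a further step of the class, add 1.2 kcal/mol to the value at B3LYP-D3(BJ)/def2-SVP, and the result estimates its reaction energy at ωB97M-V/def2-TZVP, usually to within 0.9 kcal/mol (how far the span above reaches from its median); such a margin covers the move from one level to the other and says nothing of the error left at the second. Worked on this step, -8.1 kcal/mol plus 1.2 kcal/mol makes -6.9 kcal/mol; the value computed at ωB97M-V/def2-TZVP is -8.5 kcal/mol, 1.6 kcal/mol away, outside the margin.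

How often such an estimate holds was counted on some computed cases of the class; for further cases it may hold less often.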